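`Clc1cccc([C:9]#[N+:6][O-:2])c1.COC(=O)[C:7]#[C:5]C(F)(F)F`

Begin with the ring of atoms in which the bonds change: at the saddle point the five reacting atoms C9, N6, O2, C5 and C7 form it. Here is the reaction as drawn: `Clc1cccc([C:9]#[N+:6][O-:2])c1.COC(=O)[C:7]#[C:5]C(F)(F)F>>COC(=O)[c:7]1[c:9](-c2cccc(Cl)c2)[n:6][o:2][c:5]1C(F)(F)F`. The step drawn here, read from left to right, is a 1,3-dipolar cycloaddition of a nitrile oxide to an alkyne.

What does each molecule bring? The first, `[O-:2][N+:6]#[C:9]c1cccc(Cl)c1`, is the nitrile oxide, and you can read it as a chain of three atoms: C9, N6 and O2. A triple bond joins C9 to N6, N6 carries the formal plus charge, and O2, at the end of the chain, carries the formal minus charge. C9 also bears a benzene ring, with a chlorine atom meta to C9. The second molecule, `COC(=O)[C:7]#[C:5]C(F)(F)F`, is the alkyne. Its triple bond joins C7 and C5, and neither carbon bears a hydrogen. C7 bears a methyl ester group, and C5 bears a trifluoromethyl group.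

Which atoms pair up? Look at the two ends of the chain and the two ends of the triple bond. Two new bonds form, C9-C7 and O2-C5, and no bond breaks. Mind the pairing: the oxygen end bonds to the carbon with the trifluoromethyl group, and the carbon with the benzene ring bonds to the carbon with the ester group. And the bonds between the old partners? N6-O2 is drawn as a single bond on both sides.

What do you get? The product is `COC(=O)[c:7]1[c:9](-c2cccc(Cl)c2)[n:6][o:2][c:5]1C(F)(F)F`, with a new ring in which C9-N6 and C7-C5 are drawn as ring bonds, no longer triple, and N6 and O2 have lost their formal charges.

In this class two molecules meet at the saddle point; level, geometries and harmonic frequencies: B3LYP-D3(BJ)/def2-SVP, gas phase; both barriers count from the separated molecules. Vibrations keep half a quantum each even at absolute zero: the zero-point energy; its change on the way to the saddle point goes into the barrier. A correction of +0.4 kcal/mol leads from 3.9 kcal/mol in electronic energy to 4.3 kcal/mol with zero-point energy. Four in five of 118 counted reactions of the class show a correction from +0.3 kcal/mol to +1.0 kcal/mol, median +0.6 kcal/mol. Among these reactions a correction of +0.6 kcal/mol brought the electronic barrier to the one with zero-point energy, within a margin of 0.4 kcal/mol, in at least four cases in five. For this reaction the sum is 4.5 kcal/mol, the computed barrier 4.3 kcal/mol: a gap of 0.2 kcal/mol, inside the margin.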